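`N#Cc1cccc([C:1]2=[C:8](C(F)(F)F)[CH2:3][S:4](=O)(=O)[CH2:9]2)c1>>N#Cc1cccc([C:1]([C:8](C(F)(F)F)=[CH2:3])=[CH2:9])c1.O=[S:4]=O`

`COC(=O)[C:1]1=[C:8](C(F)(F)F)[CH2:3][S:4](=O)(=O)[CH2:9]1>>COC(=O)[C:1]([C:8](C(F)(F)F)=[CH2:3])=[CH2:9].O=[S:4]=O`

Taken from left to right as drawn, the one reaction is a cheletropic loss of sulfur dioxide from a 3-sulfolene to a diene and so is the other.

The single change between the two structures is the group on C1: a 3-cyanophenyl ring in the 3-cyanophenyl member, a methoxycarbonyl group in the methoxycarbonyl member. On the left-hand side of each reaction stands one molecule, a five-membered ring built from C1, C8, C3, S4 and C9, with C1 and C8 joined by a double bond, a trifluoromethyl group on C8 and two oxygens on S4. On the right-hand side stand two molecules: an open-chain diene, and sulfur dioxide, which holds S4 and its two oxygens. The same bonds change in both members. C3-S4 and C9-S4 break, and the ring is gone. C3-C8 rises to a double bond, C1-C9 rises to a double bond, and C8-C1 drops to a single bond. On the left-hand side the changed group sits on C1, a ring carbon with two bonds that change, and its neighbour C9 holds S4. On the right-hand side it sits on C1 as an inner carbon of the diene, beside the methylene end C9. In the 3-cyanophenyl member a ring carbon is bonded to C1, and the cyano group stands further off, two ring bonds from that carbon. In the methoxycarbonyl member the carbonyl carbon is bonded to C1, and the methoxy group stands further off, on that carbon.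

Only the kind of energy changes; level and medium stay B3LYP-D3(BJ)/def2-SVP and the gas phase; structures are not part of the comparison: reactants and products are those of B3LYP-D3(BJ)/def2-SVP, and so are the harmonic frequencies; either member's reaction energy is a difference between the separate, relaxed molecules of the two sides: right-hand side less left-hand side; reaction energies are ranked with their signs, the more negative being the lower, and not ranked at 1.0 kcal/mol or less apart; each free energy is that of ideal gases at 1 atm and 298.15 K; two product molecules have more free motion than the one reactant had, and only the free energy counts that gain of entropy.

The 3-cyanophenyl member has a reaction energy of 7.0 kcal/mol in electronic energy, the methoxycarbonyl member one of 6.3 kcal/mol; with a difference of 0.7 kcal/mol no lower member is named.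

Taken in free energy, the reaction energy is -9.3 kcal/mol in the 3-cyanophenyl member's case and -10.5 kcal/mol in the methoxycarbonyl member's; the methoxycarbonyl member's reaction energy is the lower of the two, by 1.2 kcal/mol.

The difference, the methoxycarbonyl member's reaction energy less the 3-cyanophenyl member's, is itself a reaction energy: that of a formal exchange, the methoxycarbonyl member's reaction run forwards and the 3-cyanophenyl member's run backwards.

Between electronic energy and free energy the shifts in reaction energy are -16.3 kcal/mol for the 3-cyanophenyl member, -16.8 kcal/mol for the methoxycarbonyl member; the difference between the two changes by 0.5 kcal/mol, from -0.7 kcal/mol to -1.2 kcal/mol.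

Within the class (365 counted pairs from 285 reactions), 0.4 kcal/mol is the median size of a difference's change, 16.4 kcal/mol that of a reaction energy's shift; in eight pairs out of ten the change is 0.8 kcal/mol or less; 269 pairs can be ranked in electronic energy, and in free energy the ranking is unchanged in 248, reversed in none and lost, as too close, in 21; this pair was itself counted.

For a pair of the class that was not counted, no correction is applied: the difference in electronic energy is taken over in free energy, and eight times out of ten that misses by 0.8 kcal/mol or less; the ranking is kept in 248 of 269 ranked pairs; one reaction energy alone shifts by 16.4 kcal/mol in the median, at least double the 0.4 kcal/mol of a difference; the accuracy of the harmonic treatment is not what these counts test.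

Carried over unchanged, this pair's difference would be off by 0.5 kcal/mol, within the 0.8 kcal/mol allowed; in electronic energy no lower member can be named, while in free energy the methoxycarbonyl member lies lower.

How often such an estimate holds was counted on some computed cases of the class; for further cases it may hold less often.

The def2-SVP basis is too small for the bonds of oxidised sulfur. With the geometries unchanged, a better level, ωB97M-V/def2-TZVP, gives electronic reaction energies of +15.6 kcal/mol for the 3-cyanophenyl member and +14.4 kcal/mol for the methoxycarbonyl member.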